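`C[N:9](C)[CH2:4][N:1]=[C:3]=O`

Four atoms make the ring where everything happens: N9, C4, N1, C3. I start from `C[N:9](C)[CH2:4][N:1]=[C:3]=O`. N9 carries two methyl groups and is bonded to the methylene carbon C4. C4 is bonded to N1. N1 is doubly bonded to C3, and C3 is doubly bonded to oxygen. I go round: N9 to C4, C4 to N1, N1 to C3. One edge is missing, the one between C3 and N9.

Now the product, `C[N:9](C)[C:3](=O)[N:1]=[CH2:4]`. Here N9 is attached to C3. The bond N9-C3 forms. The methylene carbon has let go of the amine nitrogen: C4-N9 breaks. N1-C3 drops to a single bond. C4-N1 rises to a double bond. The carbon-oxygen double bond stays as drawn. The dimethylamino group has moved from one carbon to the other, across N1. At the saddle point the reacting atoms form a ring of four atoms. I commit to that: one step, four bonds changing.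

What do I want to know? How high is the climb? And how much does the answer move when the same structures are evaluated at another level? I settle the convention now: what follows is electronic energy at B3LYP-D3(BJ)/def2-SVP in the gas phase wherever nothing else is named, with each barrier counted from the minimum at the reactant end of the path.

I begin with the barrier. For this migration the calculation gives a 47.2 kcal/mol barrier in electronic energy above the minimum at the reactant end of the path at B3LYP-D3(BJ)/def2-SVP in the gas phase. Two other levels remain. The next one gives a 49.5 kcal/mol barrier in electronic energy above the minimum at the reactant end of the path at M06-2X/def2-TZVP//B3LYP-D3(BJ)/def2-SVP in the gas phase. The third gives a 46.5 kcal/mol barrier in electronic energy above the minimum at the reactant end of the path at ωB97M-V/def2-TZVP//B3LYP-D3(BJ)/def2-SVP in the gas phase.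

Now the two ends of the path. Where does the product end lie against the reactant end? The calculation gives a reaction energy of 0.2 kcal/mol in electronic energy between the minima at the two ends of the path at B3LYP-D3(BJ)/def2-SVP in the gas phase. Next comes a reaction energy of 1.7 kcal/mol in electronic energy between the minima at the two ends of the path at M06-2X/def2-TZVP//B3LYP-D3(BJ)/def2-SVP in the gas phase. The third value is a reaction energy of 0.1 kcal/mol in electronic energy between the minima at the two ends of the path at ωB97M-V/def2-TZVP//B3LYP-D3(BJ)/def2-SVP in the gas phase.

Only the shifts of the barrier remain. According to the calculation, in electronic energy in the gas phase, the change from B3LYP-D3(BJ)/def2-SVP to M06-2X/def2-TZVP//B3LYP-D3(BJ)/def2-SVP raises the barrier, counted from the minimum at the reactant end of the path, by 2.4 kcal/mol. Likewise, in electronic energy in the gas phase, the change from B3LYP-D3(BJ)/def2-SVP to ωB97M-V/def2-TZVP//B3LYP-D3(BJ)/def2-SVP moves the barrier, counted from the minimum at the reactant end of the path, by 0.6 kcal/mol, which counts as about the same.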